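Student: Which bonds have to be made and broken in `COC(=O)C[C:6]#[N+:2][S-:7].COC(=O)[C:4]#[C:3]C(F)(F)F>>COC(=O)C[c:6]1[n:2][s:7][c:4](C(=O)OC)[c:3]1C(F)(F)F`, and how high is the barrier of this step?

Tutor: Two bonds have to be made: C6-C3 and S7-C4.

The step drawn here, read from left to right, is a 1,3-dipolar cycloaddition of a nitrile sulfide to an alkyne.

Among the drawn bonds, none has to be broken outright. What changes besides is the order of two multiple bonds, C6-N2 and C3-C4, each drawn as a triple bond in its reactant.

Start with the nitrile sulfide. Its chain of three atoms runs from carbon C6 through nitrogen N2 to sulfur S7, with a formal positive charge on N2 and a formal negative charge on S7. Beyond that chain, C6 bears a methylene group, and the methylene carries a methyl ester group. S7 is the end of the molecule and has no other substituent, and N2 has none of its own.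

The alkyne has two carbons, C3 and C4, joined by the triple bond, and each carries one group: C3 the trifluoromethyl group, C4 a methyl ester group.

Reading the labels across the arrow fixes the pairing. C6 of the nitrile sulfide meets C3, the carbon with the trifluoromethyl group, and S7 meets C4, the carbon with the ester group.

The product holds a five-membered ring of sulfur, nitrogen and three carbons, and the formal charges are gone. New in it are the bonds C6-C3 and S7-C4. C6 now bears the ester-carrying methylene group and C3 the trifluoromethyl group, while C4 bears its ester group and is bonded to sulfur.

Geometries from B3LYP-D3(BJ)/def2-SVP; on them electronic energies in the gas phase, barriers from the complex of the two partners. Counted from the separated molecules this step's barrier at B3LYP-D3(BJ)/def2-SVP is negative, -2.6 kcal/mol: the two first bind to a complex 13.8 kcal/mol below them, and the saddle point still lies below where they started; so the barriers here count from that complex. One caution: in a basis of this size each partner borrows the other's basis functions once the two are close, which lowers the complex and the transition state by a few kcal/mol against the separated molecules (basis-set superposition). At B3LYP-D3(BJ)/def2-SVP this step's barrier is 11.2 kcal/mol, at ωB97M-V/def2-TZVP 12.3 kcal/mol: a move by +1.1 kcal/mol. The 363 steps of its class computed alike show +2.1 kcal/mol in the median for that change, eight of ten between +0.8 kcal/mol and +3.1 kcal/mol: this step lies inside that span. In eight of ten or more of these steps the class's median, added to the barrier at B3LYP-D3(BJ)/def2-SVP, gave the barrier at ωB97M-V/def2-TZVP to within 1.3 kcal/mol: on a next step of the class computed alike allow for that much. On this step itself 11.2 kcal/mol with the median added gives 13.3 kcal/mol, 1.0 kcal/mol from the 12.3 kcal/mol at ωB97M-V/def2-TZVP: within that allowance; without the median added the miss is 1.1 kcal/mol; this step is one of the 363 steps counted.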